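The 3-furyl member: `C/[N:1]=[C:4](C)/[CH:7]=[C:5](/C)[O:8][C:2](=O)c1ccoc1>>C[N:1](/[C:4](C)=[CH:7]\[C:5](C)=[O:8])[C:2](=O)c1ccoc1`. The 3-pyridyl member: `C/[N:1]=[C:4](C)/[CH:7]=[C:5](/C)[O:8][C:2](=O)c1cccnc1>>C[N:1](/[C:4](C)=[CH:7]\[C:5](C)=[O:8])[C:2](=O)c1cccnc1`. As drawn, from left to right, either reaction is a 1,5-shift of an acyl group from oxygen to nitrogen.

Both reactants share one open chain, and the two are identical along its whole length. Its nitrogen, N1, carries a methyl group and is joined by an imine double bond to C4. C4 carries a second methyl group and is bonded to C7, the one carbon of the chain that bears a hydrogen. C7 is double-bonded to C5, which carries a third methyl group and the oxygen O8. O8 is bonded to the carbonyl carbon C2, and each reactant is thereby an enol ester. In both reactions N1-C2 forms and O8-C2 breaks. In the same step N1-C4 drops to a single bond, C4-C7 rises to a double bond, C7-C5 drops to a single bond and C5-O8 rises to a double bond.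

The one group that is changed sits directly on C2, the atom at which the new bond forms and the old one breaks. In the 3-furyl member this group is a five-membered furan ring, and in the 3-pyridyl member it is a six-membered pyridine ring; each is attached through a ring carbon. The products are tertiary amides: N1 bears the methyl group, C4 and the carbonyl carbon C2, while C5 and O8 form a ketone.

Both kinds of energy rest on the geometries computed at B3LYP-D3(BJ)/def2-SVP, and the harmonic frequencies are computed there too; two barriers that lie 1.0 kcal/mol or less apart count as too close to call; the level B3LYP-D3(BJ)/def2-SVP and the gas phase hold for every barrier here; the two barriers have one kind of zero: the reactant at its lowest located minimum; a zero-point-corrected energy holds the electronic energy and the zero-point energy of the harmonic vibrations. In electronic energy the calculation gives 6.8 kcal/mol for the 3-furyl member and 5.6 kcal/mol for the 3-pyridyl member; between the two lies a gap of 1.2 kcal/mol, the 3-pyridyl member being the lower. In the zero-point-corrected energy one finds a barrier of 6.7 kcal/mol for the 3-furyl member and of 5.4 kcal/mol for the 3-pyridyl member, a gap of 1.3 kcal/mol with the 3-pyridyl member as the lower. Between electronic energy and the zero-point-corrected energy the two barriers move by -0.1 kcal/mol (the 3-furyl member) and -0.2 kcal/mol (the 3-pyridyl member): the gap (the 3-pyridyl member's barrier less the 3-furyl member's) goes from -1.2 kcal/mol to -1.3 kcal/mol and so moves by 0.1 kcal/mol. With 171 pairs of 150 reactions of this class counted, the median size of a barrier's move is 0.2 kcal/mol, that of a gap's move 0.1 kcal/mol; 0.3 kcal/mol or less holds for eight of ten gaps; where the gap is called in electronic energy, in 104 pairs, the order holds in the zero-point-corrected energy in 100, turns in none and is too close to call in 4; this pair is among those counted. When a further pair of the class is taken up, the gap in electronic energy carries over to the zero-point-corrected energy as it is, within 0.3 kcal/mol in eight cases of ten; against a gap's 0.1 kcal/mol, a barrier's own median move is 0.2 kcal/mol: twice as much or more; what is counted is how the change of the kind of energy carries through a pair, not the error of the harmonic treatment. The gap of this pair moves by 0.1 kcal/mol, which lies within the 0.3 kcal/mol of eight in ten; and the order stands: the lower barrier is the 3-pyridyl member's in electronic energy and in the zero-point-corrected energy.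

How often such an estimate holds was counted on some computed cases of the class; for further cases it may hold less often.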